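`FC(F)(F)O/[CH:4]=[CH:6]/[CH2:3][O:2][CH:8]=[CH2:1]`

I start with the ring. Six atoms take part: C1, C8, O2, C3, C6, C4. In the reactant `FC(F)(F)O/[CH:4]=[CH:6]/[CH2:3][O:2][CH:8]=[CH2:1]` they form an open chain. C1 and C8 are the vinyl group on O2. C3 is the methylene carbon that O2 holds. C6 and C4 are the other double bond, and C4 carries the trifluoromethoxy group. The two chain ends are C1 and C4. The ring of six reacting atoms at the transition state has the chair shape.

Now I go through the bonds. C1-C4 forms. O2-C3 breaks. C8-O2 rises to a double bond, which gives the aldehyde. C3-C6 rises to a double bond, which gives the new vinyl group. C1-C8 drops to a single bond. C6-C4 drops to a single bond. The product is `FC(F)(F)O[C@@H:4]([CH2:1][CH:8]=[O:2])[CH:6]=[CH2:3]`. C4 now has four different neighbours, so it is a stereocentre.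

I write down what is open. Where on the path does the transition state lie? How high is it? Which of C1-C4 and O2-C3 has come further there? Does the path run through in one go?

I need conventions for what comes next. On the bonds, by bond order is meant the Wiberg bond order in the IAO basis, by charge the IAO charge. On the energies, what follows is electronic energy at B3LYP-D3(BJ)/def2-SVP in the gas phase wherever nothing else is named, with each barrier counted from the minimum at the reactant end of the path.

I walk from the reactant end. I look at the gap between the chain ends C1 and C4, and at the ether bond that O2 holds to C3. 3% into the stretch of the path in which the bonds change, the electronic energy at B3LYP-D3(BJ)/def2-SVP in the gas phase stands at 11.9 kcal/mol above the minimum at the reactant end of the path; C1-C4 is 2.64 Å long (bond order 0.05), O2-C3 is 1.50 Å long (0.87).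

Next I want the top. In the calculation, the transition state lies at 43% of the stretch of the path in which the bonds change. By another yardstick, judged by how far the bond changes have come, the transition state is central.

What do the two bonds look like at that place? 43% into the stretch of the path in which the bonds change, the electronic energy at B3LYP-D3(BJ)/def2-SVP in the gas phase stands at 26.5 kcal/mol above the minimum at the reactant end of the path; C1-C4 is 2.33 Å long (bond order 0.32), O2-C3 is 1.96 Å long (0.40). As for the two against each other, at the transition state, O2-C3 is further along than C1-C4. I can pin each bond to a place on the path. O2-C3 reaches half of its change at 37% of the stretch of the path in which the bonds change. C1-C4 reaches half of its change at 56% of that stretch.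

Is there a stop on the way? The computed profile settles it: the path runs in one stage.

I move on to the product side. The things to watch are again the distance from C1 to C4 and what is left between O2 and C3. 77% into the stretch of the path in which the bonds change, the electronic energy at B3LYP-D3(BJ)/def2-SVP in the gas phase stands at 13.1 kcal/mol above the minimum at the reactant end of the path; C1-C4 is 1.92 Å long (bond order 0.74), O2-C3 is 2.27 Å long (0.09).

One question remains, the height. The top of this path amounts to a 26.5 kcal/mol barrier in electronic energy above the minimum at the reactant end of the path at B3LYP-D3(BJ)/def2-SVP in the gas phase. On the same geometries the second method returns a 32.5 kcal/mol barrier in electronic energy above the minimum at the reactant end of the path at ωB97M-V/def2-TZVP//B3LYP-D3(BJ)/def2-SVP in the gas phase.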